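Let us begin with what the forecaster has in hand: the structures, the bonds that change, the level and the medium, and nothing else. It sees no computed energy, no length and no charge. We put the step on the board: `[CH:7]#[N+:8][CH2-:1].FC(F)(F)OC[C:6]#[CH:3]>>FC(F)(F)OC[C:6]1=[CH:3][CH2:1][N:8]=[CH:7]1`. The step drawn here, read from left to right, is a 1,3-dipolar cycloaddition of a nitrile ylide to an alkyne. Partner A is `[CH:7]#[N+:8][CH2-:1]`, which bears C1, C7 and N8, and partner B is `[CH:3]#[C:6]COC(F)(F)F`, which bears C3 and C6.

Let us read the drawing slowly. Partner A is a chain of three heavy atoms, with N8 in the middle, C1 as the methylene end and C7 as the other carbon end, which carries one hydrogen. Partner B has C3 as its terminal alkyne carbon and C6 as its internal one. C6 carries a methylene, and that methylene carries the oxygen of the trifluoromethoxy group. C1-C3 and C7-C6 are the two bonds that form. The product holds a five-membered ring with one nitrogen in it, and the trifluoromethoxymethyl side chain stays outside that ring.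

So what can be said from the structures alone? The forecaster judged the ylide to be among the most reactive dipoles, with a high-lying filled orbital that it took to be concentrated on C1, probably mistakenly, since in this ylide that orbital is usually held to be largest on C7. It assumed that the trifluoromethoxymethyl group would make the alkyne modestly electron-poor. It reasoned from these premises that donation should run from C1 into the alkyne. The terminal carbon C3 should then be the first partner of C1, and C7-C6 should lag and stay long. It pictured C1-C3 as the short bond at the transition state and C7-C6 as the clearly long one. The forecaster expected a low barrier in enthalpy from so reactive a dipole and so moderately activated an alkyne. The transition state should stand early on the way to the product.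

Now we turn to the calculation. In the calculation, the path runs in one stage. We look at the transition state and begin with the bond to the substituted alkyne carbon. The optimised structure has C7-C6 at 2.49 Å at the transition state. The forecast of 2.75 Å for C7-C6 is 0.26 Å longer than the calculated value. On the methylene side of the dipole, the same saddle point has C1-C3 at 2.41 Å. The forecast of 2.25 Å for C1-C3 is 0.16 Å shorter than the calculated value. C1-C3 at the transition state, 2.41 Å, is shorter than C7-C6, 2.49 Å. The path ends with C7-C6 at 1.48 Å at the product end of the path and C1-C3 at 1.50 Å.

We need one more definition on the board: by bond order is meant the Wiberg bond order in the IAO basis, by charge the IAO charge, at B3LYP-D3(BJ)/def2-SVP. At the transition state the two new bonds appear as C7-C6 with a bond order of 0.19 at the transition state and C1-C3 with a bond order of 0.23. Beside them we write C6-C3 with a bond order of 2.64 and N8-C1 with a bond order of 1.49. Set against the whole path, C7-C6 stands at 17% of its change in bond order, and C1-C3 stands at 21% of its change in bond order. On average the two forming bonds stand at 19% of their change in bond order. The blind forecast that the transition state would be early holds: the saddle point is early.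

We have not spoken of energy yet, and it is time to do so. Before any height goes on the board, one convention: barriers are counted from the separated molecules; unless something else is named they are given in enthalpy, in the gas phase, at M06-2X/def2-TZVP//B3LYP-D3(BJ)/def2-SVP. Across the whole step, the calculation shows a reaction energy in enthalpy between the separate, relaxed molecules of the two sides at M06-2X/def2-TZVP//B3LYP-D3(BJ)/def2-SVP in the gas phase that comes to -88.5 kcal/mol. Back at the saddle point, we separate the cost of distorting each partner from the contact between them. The electronic distortion energy of partner B at B3LYP-D3(BJ)/def2-SVP in the gas phase, 6.0 kcal/mol, is smaller than that of partner A, 9.7 kcal/mol. The contact itself brings an electronic interaction energy of -12.7 kcal/mol between the two distorted partners at the transition state at B3LYP-D3(BJ)/def2-SVP in the gas phase. In electronic energy the calculation gives a 2.9 kcal/mol barrier in electronic energy above the separated molecules at B3LYP-D3(BJ)/def2-SVP in the gas phase. Turning to enthalpy, we arrive at a 6.2 kcal/mol barrier in enthalpy above the separated molecules at M06-2X/def2-TZVP//B3LYP-D3(BJ)/def2-SVP in the gas phase. The blind forecast of 8.5 kcal/mol for the barrier in enthalpy above the separated molecules at M06-2X/def2-TZVP//B3LYP-D3(BJ)/def2-SVP in the gas phase lies 2.3 kcal/mol over the calculated value.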